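Note to self, reading the groups at the reacting atoms off the drawing: `CC(C)[C:3]1([N+:2](C)(C)[O-:4])CC[CH2:9]1>>CC(C)[C:3]1=[CH:9]CC1.C[N:2](C)[OH:4]`. As drawn, from left to right, this step is a Cope elimination. In the reactant, C3 belongs to a four-membered carbon ring and carries an isopropyl group as well as N2. N2 bears a formal positive charge and two methyl groups. O4 is bonded to N2 alone and bears a formal negative charge. C9 is a ring neighbour of C3, a methylene carbon holding H9 and one further hydrogen. H9 passes from C9 to O4: H9-C9 breaks and H9-O4 forms. C3-N2 breaks as well, and C9-C3 rises to a double bond. Neither product carries a formal charge. One is a cyclobutene with the isopropyl group on C3 and a single hydrogen on C9. The other is dimethylhydroxylamine, where N2 holds its two methyl groups and O4, and O4 holds the former H9. Each barrier stands above the reactant at its lowest located minimum; nothing was optimised in a solvent model: the gas-phase geometries are kept, and the energy in such a model is computed on them as they are; one level serves throughout, B3LYP-D3(BJ)/def2-SVP, and the energies are electronic. This step's barrier is 17.9 kcal/mol in the gas phase and 20.2 kcal/mol in a conductor-like polarizable continuum model of toluene, a shift of +2.3 kcal/mol with the change of medium. Taking the 86 counted steps of the class together, the shift of the barrier has +2.4 kcal/mol as its median and +1.5 kcal/mol to +3.0 kcal/mol as the span of eight in ten; this step, itself not counted, lies within that span. Where a further step of this class comes in, add 2.4 kcal/mol to the value in the gas phase, and the result estimates that step's barrier in the conductor-like model of toluene; the margin on that is 0.9 kcal/mol, the farthest that the span runs from its median; the margin is as wide as the shift scatters in the class and says nothing of a model's accuracy. Taking this step as the case, 17.9 kcal/mol plus 2.4 kcal/mol is 20.3 kcal/mol; in the conductor-like model of toluene the calculation finds 20.2 kcal/mol, and that leaves 0.1 kcal/mol, inside the margin; with nothing added the gap would be 2.3 kcal/mol. On the same geometries the more reliable ωB97M-V/def2-TZVP gives this step a gas-phase barrier of 27.9 kcal/mol.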